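`O=[N+]([O-])c1ccc(/[CH:2]=[CH:3]/[O:1][CH2:7][C:5]#[CH:8])cc1>>O=[N+]([O-])c1ccc([C@H:2]([CH:8]=[C:5]=[CH2:7])[CH:3]=[O:1])cc1`

`COc1ccc(/[CH:2]=[CH:3]/[O:1][CH2:7][C:5]#[CH:8])cc1>>COc1ccc([C@H:2]([CH:8]=[C:5]=[CH2:7])[CH:3]=[O:1])cc1`

The pair shown is made of two reactions of a single class: from left to right as drawn, a propargyl Claisen-type [3,3]-sigmatropic rearrangement to an allene each time.

The single change between the two structures is the aryl group on C2: a 4-nitrophenyl group in the 4-nitrophenyl member, a 4-methoxyphenyl group in the 4-methoxyphenyl member. On the left-hand side of each reaction stands an ether. Its oxygen, O1, links two carbons: C3, which is double-bonded to the aryl-bearing C2, and C7, the methylene end of a propargyl unit in which C5 and the terminal C8 share a triple bond. On the right-hand side stands an aldehyde with an allene on the same carbon: C2 bears the aryl group, one hydrogen, the formyl carbon C3 and the allene end C8, and the allene runs C8, C5, C7. New on the right-hand side, in both members, is the C2-C8 bond; the O1-C7 bond is gone. Other bonds differ in the drawing. C3-O1 rises to a double bond, and C7-C5 rises to a double bond. C2-C3 drops to a single bond, and C5-C8 is a double bond where the left-hand side has a triple bond. C2 is a stereocentre on the right-hand side. The aryl group is bonded directly to C2 on both sides, an atom whose bonds change; the nitro or methoxy group stands at the para position of that ring, further off.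

The structures of reactants and products were optimised once, at B3LYP-D3(BJ)/def2-SVP, and both levels use them; what is compared throughout is the electronic reaction energy in the gas phase; either member's reaction energy is a difference between the reactant and the product, each at its lowest located minimum: right-hand side less left-hand side; a difference of 1.0 kcal/mol or less is too close to call; above that, the lower reaction energy is the more negative or less positive one. The 4-nitrophenyl member has a reaction energy of -15.6 kcal/mol at B3LYP/def2-SVP, the 4-methoxyphenyl member one of -18.0 kcal/mol; the 4-methoxyphenyl member's reaction energy is the lower of the two, by 2.4 kcal/mol. Taken at B3LYP-D3(BJ)/def2-SVP, the reaction energy is -18.1 kcal/mol in the 4-nitrophenyl member's case and -20.4 kcal/mol in the 4-methoxyphenyl member's; the 4-methoxyphenyl member's reaction energy is the lower of the two, by 2.3 kcal/mol. The difference, the 4-methoxyphenyl member's reaction energy less the 4-nitrophenyl member's, is what a formal exchange would cost or give: the 4-methoxyphenyl member's reaction forwards together with the 4-nitrophenyl member's backwards. On going from B3LYP/def2-SVP to B3LYP-D3(BJ)/def2-SVP the reaction energy of the 4-nitrophenyl member shifts by -2.5 kcal/mol, the one of the 4-methoxyphenyl member by -2.4 kcal/mol; the difference was -2.4 kcal/mol and becomes -2.3 kcal/mol: a change of 0.1 kcal/mol. The count for this class covers 79 pairs built from 54 reactions: one reaction energy shifts by 1.9 kcal/mol and a pair's difference by 0.8 kcal/mol (median sizes); in eight pairs out of ten the difference changes by 1.5 kcal/mol at most; ranking is possible at B3LYP/def2-SVP for 72 pairs: at B3LYP-D3(BJ)/def2-SVP the ranking comes out the same in 67, opposite in none, too close to call in 5; that count includes this pair. For one more pair from the class, estimate the difference at B3LYP-D3(BJ)/def2-SVP by the one at B3LYP/def2-SVP; eight times out of ten the two lie within 1.5 kcal/mol; the lower member stays the lower in 67 of 72 pairs that can be ranked; single reaction energies are shifted at least twice as much, 1.9 kcal/mol against 0.8 kcal/mol in the median; the accuracy of either level is not what these counts test. This pair: a change of 0.1 kcal/mol in the difference, within the 1.5 kcal/mol that covers eight pairs in ten; at B3LYP/def2-SVP as at B3LYP-D3(BJ)/def2-SVP, the lower reaction energy belongs to the 4-methoxyphenyl member.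

How often such an estimate holds was counted on some computed cases of the class; for further cases it may hold less often.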